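Faced with `CC[C:8]#[N+:9][O-:5].C[C:7]#[C:6]C=O>>CC[c:8]1[n:9][o:5][c:7](C)[c:6]1C=O`, the forecaster thought that the linear nitrile oxide would be eager to bend. As drawn, from left to right, this step is a 1,3-dipolar cycloaddition of a nitrile oxide to an alkyne. Partner A is `CC[C:8]#[N+:9][O-:5]`, which bears O5, C8 and N9, and partner B is `C[C:7]#[C:6]C=O`, which bears C6 and C7.

The drawing fixes what has to change. C8, which carries the ethyl group, must form a new bond to C6, and O5 must form a new bond to C7. C6 bears the aldehyde group and C7 bears the methyl group. The ring of the drawn product has five atoms.

How high should the climb be? The forecaster expected the step to be strongly downhill, with the new heterocycle as its product. It reasoned that the conjugating aldehyde group would lower the acceptor level of the alkyne and bring the barrier down relative to a plain alkyne. It assumed that the ethyl and methyl groups would be nearly innocent.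

How long should the two forming bonds be at the saddle point? The forecaster argued that the main donor interaction would run from O5 toward C7. It reasoned that this would leave the oxygen-carbon bond somewhat more developed. It also expected carbon-carbon bonds to form at a shorter distance in absolute terms, so the two lengths should come out fairly close, with the carbon-carbon contact slightly shorter.

And how should the saddle point look as a whole? The forecaster judged that it would be central in character.

Now the calculation takes over. Unless something else is named, an energy here is an electronic energy at B3LYP-D3(BJ)/def2-TZVP on geometries from B3LYP-D3(BJ)/def2-SVP in the gas phase and a barrier is counted from the complex of the two partners. For the climb itself, keeping the structures of the saddle point and of the minima on both sides as B3LYP-D3(BJ)/def2-SVP gave them, the barrier in electronic energy above the complex of the two partners in the gas phase is 17.2 kcal/mol at B3LYP-D3(BJ)/def2-SVP, 19.8 kcal/mol at M06-2X/6-311+G(d,p), 16.8 kcal/mol at PBE0-D3(BJ)/def2-SVP, 20.4 kcal/mol at ωB97X-D/def2-SVP and 17.8 kcal/mol at B3LYP-D3(BJ)/def2-TZVP. The blind forecast of 12.0 kcal/mol for the barrier in electronic energy above the complex of the two partners at B3LYP-D3(BJ)/def2-TZVP//B3LYP-D3(BJ)/def2-SVP in the gas phase was 5.8 kcal/mol too low.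

A surrounding medium is the next question for the barrier. At B3LYP-D3(BJ)/def2-SVP, in electronic energy, the SMD (solvation model based on density) continuum model of toluene in place of the gas phase raises the barrier, counted from the separated molecules, by 3.5 kcal/mol. At B3LYP-D3(BJ)/def2-SVP, in electronic energy, the SMD (solvation model based on density) continuum model of acetonitrile in place of the gas phase raises the barrier, counted from the separated molecules, by 4.9 kcal/mol.

Back to the isolated pair and its saddle point, which has a single imaginary frequency of 403i cm-1. Of the stretching of the two forming bonds in the imaginary mode, C8-C6 makes up 63%. Of the stretching of the two forming bonds in the imaginary mode, O5-C7 makes up 37%.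

The geometry of that structure comes next, one contact at a time. The optimised structure has C8-C6 measuring 2.26 Å at the transition state. The forecast of 2.20 Å for C8-C6 was 0.06 Å too short, which counts as a hit. The other contact of the ring appears as O5-C7 measuring 2.29 Å. The forecast of 2.30 Å for O5-C7 was 0.01 Å too long, which counts as a hit. The closed ring then shows C8-C6 measuring 1.44 Å at the product end of the path and O5-C7 measuring 1.33 Å.

What remains is how far the electrons have moved at the saddle point. Bond orders are Wiberg bond orders in the IAO basis and charges are IAO charges, at B3LYP-D3(BJ)/def2-SVP. Charge passes between the molecules here: partner A has given up 0.05 e of charge at the transition state, and partner B has taken up 0.05 e of charge at the transition state. Inside the partners the saddle point has a bond order of 1.40 for N9-O5 at the transition state, a bond order of 2.15 for C8-N9 and a bond order of 2.43 for C6-C7. Between them it has a bond order of 0.25 for C8-C6 and a bond order of 0.20 for O5-C7. C8-C6 has covered 22% of the way to its product bond order, and O5-C7 has covered 17% of the way to its product bond order. The two forming bonds have made 19% of their change in bond order on average. The blind forecast that the transition state would be central does not hold: the transition state is early.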